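Bonds to make and break, read off the labels: `COC(=O)[C:5]#[N+:8][N-:4]C.CC(=O)OC[C:6]#[C:1]C>>COC(=O)[c:5]1[n:8][n:4](C)[c:6](COC(C)=O)[c:1]1C`. The step drawn here, read from left to right, is a 1,3-dipolar cycloaddition of a nitrile imine to an alkyne.

Two bonds form, C5-C1 and N4-C6, and each joins an atom of one molecule to an atom of the other. Every atom on the left turns up in the one product.

On the left, `C[N-:4][N+:8]#[C:5]C(=O)OC` is the nitrile imine, a chain running C5, N8, N4. C5-N8 is drawn as a triple bond there, with the formal positive charge on N8 and the formal negative charge on N4. Its partner `C[C:1]#[C:6]COC(C)=O` is the alkyne, and C1-C6 is its triple bond.

On the right stands `COC(=O)[c:5]1[n:8][n:4](C)[c:6](COC(C)=O)[c:1]1C`, one neutral molecule built round a five-membered ring, C5, N8, N4, C6, C1 in that order, with the two nitrogens side by side. C5-N8 and C1-C6 are both drawn as ring bonds here, and the drawing carries no formal charge anywhere.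

Now the substituents at the reacting atoms. C5 holds the methyl ester group and C1 a methyl group, and the bond C5-C1 puts these two groups on neighbouring ring carbons. N4 holds a methyl group and C6 an acetoxymethyl group, a methylene linking the ring to the acetate oxygen, and the bond N4-C6 puts those two on neighbouring ring atoms.

The class is one in which two molecules become one; both reaction energies are differences between the separate, relaxed molecules of the two sides, product side less reactant side; the level is B3LYP-D3(BJ)/def2-SVP in the gas phase, for geometries and harmonic frequencies too; each species counts as an ideal gas at 1 atm, 298.15 K. In electronic energy the reaction energy is -115.6 kcal/mol, in free energy -93.2 kcal/mol: this step's correction comes to +22.4 kcal/mol. +18.3 kcal/mol is the entropy term by itself: two freely moving molecules have become one, which trades translation and rotation for vibration; beside the entropy term stands +4.1 kcal/mol of zero-point energy and thermal enthalpy. Leaving the class aside and counting all 22,021 computed steps in which two molecules become one, none larger than 28 non-hydrogen atoms, the corrections centre on a median of +18.1 kcal/mol, with four in five between +16.1 kcal/mol and +19.7 kcal/mol; so a step of no known class is estimated by its electronic reaction energy plus 18.1 kcal/mol, with 2.0 kcal/mol as the margin. That count is mostly of cycloadditions, though, and a whole class of any kind can lie outside its margin, often at about 15 kcal/mol. Narrowed to this class (384 counted steps) the median correction is +20.0 kcal/mol and four in five fall between +18.5 kcal/mol and +21.5 kcal/mol; this step lies over that range. The finer rule puts the reaction energy in free energy of a further step of the class at its electronic reaction energy plus 20.0 kcal/mol, margin 1.5 kcal/mol, that range's farthest reach from its median; the two margins come from how far the corrections scatter; the error of the level itself is in neither. For this step the coarser estimate is -97.5 kcal/mol, the computed value -93.2 kcal/mol: 4.3 kcal/mol away, outside the coarser rule's margin of 2.0 kcal/mol. The class's rule on this step: -115.6 kcal/mol plus 20.0 kcal/mol gives -95.6 kcal/mol, 2.4 kcal/mol from the computed -93.2 kcal/mol, outside the class's margin of 1.5 kcal/mol; of the two the class's rule lands nearer.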